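What do people actually mean by "the barrier" of this azide step, if one saddle point can be quoted as several different numbers?

Begin with the bonds, reading them off the drawing: `CC(C)(C)[N:2]=[N+:7]=[N-:1].N#C[C:3](C#N)=[CH2:5]>>CC(C)(C)[N:2]1[N:7]=[N:1][C:3](C#N)(C#N)[CH2:5]1`. Two bonds form. N2-C5 is a new bond between the nitrogen carrying the tert-butyl group and the methylene end, and N1-C3 is a new bond between the terminal nitrogen and the carbon carrying both cyano groups. Among the bonds already there, N2-N7 drops to a single bond and C5-C3 drops to a single bond. In the product, N7 is still bonded to N2 and to N1, and N2, N7, N1, C3 and C5 make up a ring of five atoms.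

As drawn, from left to right, this step is a 1,3-dipolar cycloaddition of an azide to an alkene.

Two questions are now open. How high does the saddle point stand on the way to that ring? And how does that height read when the same structures are evaluated at other levels?

An energy needs a stated convention before it means anything: unless something else is named, barriers are counted from the separated molecules and given in electronic energy, in the gas phase, at ωB97M-V/def2-TZVP//B3LYP-D3(BJ)/def2-SVP. For our saddle point, the calculation gives a 12.5 kcal/mol barrier at ωB97M-V/def2-TZVP//B3LYP-D3(BJ)/def2-SVP in the gas phase, in electronic energy, above the separated molecules.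

Now keep the saddle point and the minima exactly where they are, and change nothing except the way the energy is evaluated. Level after level on the same structures (the saddle point and the minima on both sides, from B3LYP-D3(BJ)/def2-SVP), the barrier in electronic energy above the separated molecules in the gas phase reads 8.1 kcal/mol at B3LYP-D3(BJ)/def2-SVP, 15.1 kcal/mol at B3LYP/6-31G(d), 11.7 kcal/mol at ωB97X-D/6-311+G(d,p) and 12.5 kcal/mol at ωB97M-V/def2-TZVP. Notice that the atoms have stayed in place through all of these values, and each one belongs to the same saddle point.

It also helps to take the level of the geometry itself as the reference. Against that reference, going from B3LYP-D3(BJ)/def2-SVP to B3LYP/6-31G(d)//B3LYP-D3(BJ)/def2-SVP, in electronic energy in the gas phase, raises the barrier, counted from the separated molecules, by 7.0 kcal/mol. On the same footing, going from B3LYP-D3(BJ)/def2-SVP to ωB97X-D/6-311+G(d,p)//B3LYP-D3(BJ)/def2-SVP, in electronic energy in the gas phase, raises the barrier, counted from the separated molecules, by 3.6 kcal/mol.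

That leaves the far end of the path, the closed ring. The step has a reaction energy of -11.1 kcal/mol at B3LYP-D3(BJ)/def2-SVP in the gas phase, in electronic energy, between the minima at the two ends of the path. The path shows a reaction energy of -17.3 kcal/mol at ωB97M-V/def2-TZVP//B3LYP-D3(BJ)/def2-SVP in the gas phase, in electronic energy, between the minima at the two ends of the path.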